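Let us begin with what the forecaster has in front of it: the drawn structures and the bonds that change, and no number from the calculation. We write the step on the board as `Cl[C:9]1=[CH:1]C[CH:3]=[CH:7]1.C/[N:6]=[CH:2]/c1cccnc1>>C[N:6]1[C@@H:3]2C[C@@H:1]([C:9](Cl)=[CH:7]2)[C@@H:2]1c1cccnc1`. The step drawn here, read from left to right, is a hetero-Diels-Alder reaction of a diene with a heterodienophile. Partner A is `Cl[C:9]1=[CH:1]C[CH:3]=[CH:7]1`, which bears C1, C3, C7 and C9, and partner B is `C/[N:6]=[CH:2]/c1cccnc1`, which bears C2 and N6.

Let us read the drawing slowly. Partner A is a five-membered ring: C9 carries the chlorine and is double-bonded to C1, C7 is double-bonded to C3, and a methylene group joins C1 to C3. C9 and C7 are bonded to each other, which puts C1 and C3 at the two ends of the diene. In partner B, N6 carries a methyl group and is double-bonded to C2, and C2 carries a pyridine ring. Two bonds form, C1-C2 and C3-N6. In the product, C9-C7 rises to a double bond, C1-C9 and C7-C3 drop to single bonds, and C2-N6 drops to a single bond. The path we follow is the exo one, and the reacting atoms form a ring of six atoms at the transition state.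

What would somebody expect from this drawing alone? The forecaster reasoned that a neutral imine is a mediocre dienophile. It thought that the lone pair on N6 and the methyl group make this imine richer in electrons than a protonated or acylated one. The chlorine on C9 was thought to withdraw inductively and to donate weakly. The pyridine ring on C2 was expected to help modestly. The forecaster concluded that neither partner is strongly activated. The barrier was expected to reflect this. The two forming bonds should be clearly unequal at the saddle point. The forecaster reasoned that C2 is the electrophilic end of the imine, so that C1 should reach it first and C1-C2 should be the shorter distance. The lone pair on N6 was thought to resist bonding until the other bond is advanced, and C3-N6 should stay the longer distance. The forecaster concluded from these partly made bonds and a partly pyramidalized diene ring that the transition state would be central.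

Now to the calculation. The level is PBE0-D3(BJ)/def2-TZVP//B3LYP-D3(BJ)/def2-SVP in the gas phase, the energies are given in electronic energy and a barrier is counted from the separated molecules, unless something else is named. The climb from the two partners comes out as a 17.8 kcal/mol barrier in electronic energy above the separated molecules at PBE0-D3(BJ)/def2-TZVP//B3LYP-D3(BJ)/def2-SVP in the gas phase. The blind forecast of 23.0 kcal/mol for the barrier in electronic energy above the separated molecules at PBE0-D3(BJ)/def2-TZVP//B3LYP-D3(BJ)/def2-SVP in the gas phase turned out 5.2 kcal/mol too high. The step as a whole has a reaction energy that comes to -19.0 kcal/mol in electronic energy between the separate, relaxed molecules of the two sides at PBE0-D3(BJ)/def2-TZVP//B3LYP-D3(BJ)/def2-SVP in the gas phase. Along the way, the path has a single stage.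

Now the geometry of the saddle point. The optimised structure has a C1-C2 distance of 2.18 Å at the transition state. The forecast of 2.15 Å for C1-C2 turned out 0.03 Å too short, which counts as a hit. For this bond the path ends with a C1-C2 distance of 1.57 Å at the product end of the path. At the nitrogen end of the imine we find a C3-N6 distance of 2.00 Å at the transition state. The forecast of 2.40 Å for C3-N6 turned out 0.40 Å too long. There the path ends with a C3-N6 distance of 1.49 Å at the product end of the path.

What do the frontier orbitals of the two partners look like? We have the HOMO of partner A at -6.2 eV at B3LYP-D3(BJ)/def2-SVP and the LUMO of partner A at -0.9 eV at B3LYP-D3(BJ)/def2-SVP. Partner B has the HOMO of partner B at -7.0 eV at B3LYP-D3(BJ)/def2-SVP and the LUMO of partner B at -1.6 eV at B3LYP-D3(BJ)/def2-SVP. Setting the two pairings side by side, the gap from the HOMO of partner B to the LUMO of partner A at B3LYP-D3(BJ)/def2-SVP, 6.1 eV, is larger than the gap from the HOMO of partner A to the LUMO of partner B at B3LYP-D3(BJ)/def2-SVP, 4.6 eV.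

Next, bond orders and charges. The bond orders are of Wiberg's kind, in the IAO basis and the charges are IAO charges, at B3LYP-D3(BJ)/def2-SVP. Let us follow the charge between the partners. Partner A has given up 0.12 e of charge at the transition state, and partner B has taken up 0.12 e of charge at the transition state. For C3 we set a charge of -0.14 e on C3 at the reactant end of the path beside a charge of -0.04 e on C3 at the transition state. On N6 the pair is a charge of -0.27 e on N6 at the reactant end of the path and a charge of -0.29 e on N6 at the transition state. C2 shows a charge of 0.03 e on C2 at the reactant end of the path and a charge of -0.01 e on C2 at the transition state.

Within partner A we have C9-C7 with a bond order of 1.42, C1-C9 with a bond order of 1.37 and C7-C3 with a bond order of 1.34. In partner B the imine bond appears as C2-N6 with a bond order of 1.40.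

How far have the two forming bonds come? The bond order of C1-C2 at the transition state, 0.40, is smaller than that of C3-N6, 0.46. C1-C2 has covered 42% of the way to its product bond order at the transition state, and C3-N6 has covered 48% of the way to its product bond order. The forecast that C1-C2 would lead and be the shorter distance does not hold: at the transition state C3-N6 is shorter and slightly further along. On average the two forming bonds stand at 45% of their change in bond order, with a synchronicity of 0.94 at the transition state. On the look of the saddle point, the blind forecast that the transition state would be central holds: the saddle point is central.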